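`O=C[C:5]([CH:9]=[CH2:4])=[CH2:2].FC(F)[CH:1]=[O:6]`

The ring of atoms in which the bonds change has six members at the saddle point, C4, C9, C5, C2, O6 and C1, and the reaction is `O=C[C:5]([CH:9]=[CH2:4])=[CH2:2].FC(F)[CH:1]=[O:6]>>O=C[C:5]1=[CH:9][CH2:4][C@@H:1](C(F)F)[O:6][CH2:2]1`. The step drawn here, read from left to right, is a hetero-Diels-Alder reaction of a diene with a heterodienophile.

Reading the drawing: the diene is `[CH2:4]=[CH:9][C:5](=[CH2:2])C=O`, its two ends are C4 and C2, and C5 carries the aldehyde group. The partner `[O:6]=[CH:1]C(F)F` brings C1 and O6, with the difluoromethyl group on C1. C4-C1 forms and C2-O6 forms. C1-O6 drops to a single bond, C5-C2 drops to a single bond and C4-C9 drops to a single bond, while C9-C5 rises to a double bond. The product is a six-membered ring holding one oxygen, with the aldehyde group still on C5 and a stereocentre at C1. The saddle point is exo, with difluoromethyl as the reference group.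

The saddle point and the minima on both sides were optimised at B3LYP-D3(BJ)/def2-SVP, and every other level here is a single point on those geometries. Open questions for later me: how high is the barrier at the geometry's own level? What do the other two levels give on those geometries? And how large is the shift for each?

What follows is electronic energy at B3LYP-D3(BJ)/def2-SVP in the gas phase, with each barrier counted from the separated molecules, wherever nothing else is named. For the climb to the saddle point, the calculation gives a barrier that comes to 10.4 kcal/mol above the separated molecules, in electronic energy at B3LYP-D3(BJ)/def2-SVP in the gas phase. Next in line is a barrier that comes to 15.0 kcal/mol above the separated molecules, in electronic energy at B3LYP-D3(BJ)/def2-TZVP//B3LYP-D3(BJ)/def2-SVP in the gas phase. Changing both functional and basis set brings a barrier that comes to 17.0 kcal/mol above the separated molecules, in electronic energy at ωB97X-D/6-311+G(d,p)//B3LYP-D3(BJ)/def2-SVP in the gas phase.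

Now the product end of the path, with the levels in the same order. The starting entry here is a reaction energy that comes to -38.0 kcal/mol between the separate, relaxed molecules of the two sides, in electronic energy at B3LYP-D3(BJ)/def2-SVP in the gas phase. Keeping the functional and changing the basis set, the computed entry is a reaction energy that comes to -30.6 kcal/mol between the separate, relaxed molecules of the two sides, in electronic energy at B3LYP-D3(BJ)/def2-TZVP//B3LYP-D3(BJ)/def2-SVP in the gas phase. The last entry is a reaction energy that comes to -37.4 kcal/mol between the separate, relaxed molecules of the two sides, in electronic energy at ωB97X-D/6-311+G(d,p)//B3LYP-D3(BJ)/def2-SVP in the gas phase.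

Back to the saddle point for the shifts, each taken against the geometry's own level. For the basis set change, going from B3LYP-D3(BJ)/def2-SVP to B3LYP-D3(BJ)/def2-TZVP//B3LYP-D3(BJ)/def2-SVP, in electronic energy in the gas phase, raises the barrier, counted from the separated molecules, by 4.6 kcal/mol. For the change of both functional and basis set, going from B3LYP-D3(BJ)/def2-SVP to ωB97X-D/6-311+G(d,p)//B3LYP-D3(BJ)/def2-SVP, in electronic energy in the gas phase, raises the barrier, counted from the separated molecules, by 6.6 kcal/mol.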